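Start with what the drawing alone can settle: `C[C:2]#[CH:1].CC(C)[S:7][OH:4]>>CC(C)[S@:7](/[CH:1]=[CH:2]/C)=[O:4]`. On the alkyne, C1 carries a single hydrogen and C2 carries a methyl group. On the other partner, S7 carries an isopropyl group and O4, and O4 in turn carries H4. The bonds C2-H4 and C1-S7 form, and O4-H4 breaks. The step drawn here, read from left to right, is a syn addition of a sulfenic acid to an alkyne over five centres, giving the vinyl sulfoxide.

A sceptic has questions at this point. How high is the barrier of this saddle point? And when someone quotes a barrier, what exactly has been counted? Which kind of energy is meant, from which zero, and with which method? Each answer has to name its terms. Unless the sentence names something else, read every energy as electronic energy at ωB97M-V/def2-TZVP on geometries from B3LYP-D3(BJ)/def2-SVP in the gas phase and every barrier as measured from the separated molecules.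

What, then, is the plain figure? The calculation finds a barrier that comes to 16.8 kcal/mol in electronic energy above the separated molecules at ωB97M-V/def2-TZVP//B3LYP-D3(BJ)/def2-SVP in the gas phase.

That figure describes motionless nuclei, so what happens once the molecules vibrate? Counting the vibrational ground state brings a barrier that comes to 15.6 kcal/mol in electronic energy with zero-point energy above the separated molecules at ωB97M-V/def2-TZVP//B3LYP-D3(BJ)/def2-SVP in the gas phase.

The enthalpy of activation is the difference in heat content between the saddle point and the separated molecules, thermal energy included. For this step, the computed value is a barrier that comes to 15.0 kcal/mol in enthalpy above the separated molecules at ωB97M-V/def2-TZVP//B3LYP-D3(BJ)/def2-SVP in the gas phase.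

What does free energy say, and which assumptions does it bring along? The plain harmonic treatment yields a barrier that comes to 26.5 kcal/mol in free energy (harmonic, 1 atm) above the separated molecules at ωB97M-V/def2-TZVP//B3LYP-D3(BJ)/def2-SVP in the gas phase. Moving the standard state alone yields a barrier that comes to 24.6 kcal/mol in free energy (harmonic, 1 M) above the separated molecules at ωB97M-V/def2-TZVP//B3LYP-D3(BJ)/def2-SVP in the gas phase. The treatment of the low modes is the next assumption to test, and it brings a barrier that comes to 27.0 kcal/mol in free energy (low modes after Grimme, 1 atm) above the separated molecules at ωB97M-V/def2-TZVP//B3LYP-D3(BJ)/def2-SVP in the gas phase. With both choices made, the saddle point stands at a barrier that comes to 25.1 kcal/mol in free energy (low modes after Grimme, 1 M) above the separated molecules at ωB97M-V/def2-TZVP//B3LYP-D3(BJ)/def2-SVP in the gas phase.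

One question remains about the barrier. Keep the structures and replace the method: what then? On the geometries optimised at B3LYP-D3(BJ)/def2-SVP, the saddle point's and those of the minima on both sides, the barrier in electronic energy above the separated molecules in the gas phase comes to 11.3 kcal/mol at B3LYP-D3(BJ)/def2-SVP, 16.0 kcal/mol at B3LYP/6-31G(d), 16.5 kcal/mol at ωB97X-D/def2-TZVP and 16.8 kcal/mol at ωB97M-V/def2-TZVP. How far does each single-point method stand from the method that supplied the geometries? For the first comparison, with B3LYP-D3(BJ)/def2-SVP as the reference, B3LYP/6-31G(d)//B3LYP-D3(BJ)/def2-SVP gives a barrier, counted from the separated molecules, that is 4.7 kcal/mol higher, in electronic energy in the gas phase. For the second, with B3LYP-D3(BJ)/def2-SVP as the reference, ωB97X-D/def2-TZVP//B3LYP-D3(BJ)/def2-SVP gives a barrier, counted from the separated molecules, that is 5.2 kcal/mol higher, in electronic energy in the gas phase.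

Where does the step lead? It leads to the vinyl sulfoxide `C/C=C/[S@](=O)C(C)C`. The path shows a reaction energy of -17.4 kcal/mol in electronic energy between the minima at the two ends of the path at B3LYP-D3(BJ)/def2-SVP in the gas phase. It also shows a reaction energy of -23.5 kcal/mol in electronic energy between the minima at the two ends of the path at ωB97M-V/def2-TZVP//B3LYP-D3(BJ)/def2-SVP in the gas phase.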